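`C[Si](C)(C)[C@@H:5]1[C:1](=O)[CH:2]=[C:8]1OC(F)(F)F`

Same in both reactions: a four-membered ring holding a ketone carbon and one double bond, with a trimethylsilyl group on the one saturated ring carbon. In each reaction C1-C5 breaks, C1-C2 rises to a double bond, C8-C5 rises to a double bond, and C2-C8 drops to a single bond. The ring is gone at the end, and an open-chain ketene stands in its place. Written out for the trifluoromethoxy member, that is `C[Si](C)(C)[C@@H:5]1[C:1](=O)[CH:2]=[C:8]1OC(F)(F)F>>C[Si](C)(C)/[CH:5]=[C:8](\OC(F)(F)F)[CH:2]=[C:1]=O`.

One thing differs, the group on C8: trifluoromethoxy in `C[Si](C)(C)[C@@H:5]1[C:1](=O)[CH:2]=[C:8]1OC(F)(F)F`, joined through oxygen, and difluoromethyl in `C[Si](C)(C)[C@@H:5]1[C:1](=O)[CH:2]=[C:8]1C(F)F`, joined through carbon. Placement matters here, so note it carefully. C8 keeps all its neighbours, and neither end of the breaking bond carries the group. But C8 is bonded to C5, one end of C1-C5, and two of the bonds that change order, C8-C5 and C2-C8, end on C8 itself. The group therefore sits on a reacting atom, next to the bond that breaks.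

Open questions for later me: how high is each barrier, what does the breaking bond look like at each saddle point, and where does each step end?

What follows is electronic energy at ωB97M-V/def2-TZVP on geometries from B3LYP-D3(BJ)/def2-SVP in the gas phase wherever nothing else is named, with each barrier counted from the reactant at its lowest located minimum. Across the pair, from the difluoromethyl member to the trifluoromethoxy member the barrier in electronic energy above the reactant at its lowest located minimum at ωB97M-V/def2-TZVP//B3LYP-D3(BJ)/def2-SVP in the gas phase goes down by 4.0 kcal/mol, from 29.3 kcal/mol to 25.3 kcal/mol.

Now the two saddle points, side by side. The bond orders are of Wiberg's kind, in the IAO basis, at B3LYP-D3(BJ)/def2-SVP. On position along the path, the transition state is central in both members. The bond to ask about is C1-C5, the one that actually comes apart, with its end C5 right beside the substituted carbon. How long has it become, and how much of its change in bond order is done? In the calculation, the two members are about the same in the C1-C5 distance and the share of its change in bond order that C1-C5 has made, all at the transition state.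

Next, the end of the step, with the open-chain ketene on the product side in each case. Here the reaction energy in electronic energy between the separate, relaxed molecules of the two sides at ωB97M-V/def2-TZVP//B3LYP-D3(BJ)/def2-SVP in the gas phase for the trifluoromethoxy member, 0.5 kcal/mol, is higher than that for the difluoromethyl member, -1.5 kcal/mol.

One check remains: the barriers on the method that supplied the geometries. Side by side, the barrier in electronic energy above the reactant at its lowest located minimum at B3LYP-D3(BJ)/def2-SVP in the gas phase for the difluoromethyl member, 26.1 kcal/mol, is higher than that for the trifluoromethoxy member, 21.8 kcal/mol.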